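`C/[CH:5]=[CH:7]/[CH2:2][Si:4](F)(F)F>>C[C@H:5]([CH:7]=[CH2:2])[Si:4](F)(F)F`

`COc1ccc(/[CH:5]=[CH:7]/[CH2:2][Si:4](F)(F)F)cc1>>COc1ccc([C@@H:5]([CH:7]=[CH2:2])[Si:4](F)(F)F)cc1`

The pair shown is made of two reactions of a single class: from left to right as drawn, a 1,3-silyl shift of an allylsilane each time.

One group differs between the two reactions: the methyl member has a methyl group on C5, and the 4-methoxyphenyl member has a 4-methoxyphenyl group there. The left-hand side of each reaction holds a trifluorosilyl group on the methylene carbon C2; C2 is bonded to C7, and C7 is joined by a double bond to C5. The right-hand side of each is an isomer of its left-hand side, with the trifluorosilyl group on C5 and a vinyl group, made up of C7 and C2, on that same carbon. For both reactions, the right-hand side has the new bond Si4-C5, and Si4-C2 is gone. C2-C7 rises to a double bond, and C7-C5 drops to a single bond. On the left, C5 is an alkene carbon bearing one hydrogen. On the right, C5 is a saturated carbon bearing four different groups: the hydrogen, the silicon, the vinyl group and the group that differs. That group is bonded directly to C5 on both sides, on an atom whose bonds change. In the 4-methoxyphenyl member, one ring carbon is bonded to C5, and the methoxy group stands para to that ring carbon.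

A difference of 1.0 kcal/mol or less is too close to call; above that, the lower reaction energy is the more negative or less positive one; what is compared throughout is the electronic reaction energy at B3LYP-D3(BJ)/def2-SVP; the same structures, those optimised in the gas phase, are used in both media; for both members the reaction energy is taken between the reactant and the product, each at its lowest located minimum, right-hand side less left-hand side.

In the gas phase, 3.6 kcal/mol is computed as the reaction energy of the methyl member, 6.0 kcal/mol as that of the 4-methoxyphenyl member: the methyl member is lower in reaction energy by 2.4 kcal/mol.

Taken in a conductor-like polarizable continuum model of acetonitrile, the reaction energy is 3.8 kcal/mol in the methyl member's case and 6.8 kcal/mol in the 4-methoxyphenyl member's: a difference of 3.0 kcal/mol, and the methyl member lies lower.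

The difference, the 4-methoxyphenyl member's reaction energy less the methyl member's, is itself a reaction energy: that of a formal exchange, the 4-methoxyphenyl member's reaction run forwards and the methyl member's run backwards.

As the medium changes, the methyl member's reaction energy shifts by +0.2 kcal/mol, the 4-methoxyphenyl member's by +0.8 kcal/mol; that takes the difference from +2.4 kcal/mol to +3.0 kcal/mol: a change of 0.6 kcal/mol.

In this class, where 241 pairs of 183 reactions are counted, a reaction energy shifts by 0.1 kcal/mol in the median, a difference by 0.2 kcal/mol (sizes only); eight in ten differences change by 0.5 kcal/mol at most; of 133 pairs with a lower member in the gas phase, that member is still the lower in the conductor-like model of acetonitrile in 122, the other one in none, and the call is too close in 11; this pair was itself counted.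

If a further pair from the class is to be judged, the difference in the conductor-like model of acetonitrile can be put equal to the one in the gas phase, a rule that is off by 0.5 kcal/mol or less eight times out of ten; the ranking is kept in 122 of 133 ranked pairs; in this class one reaction energy alone shifts no more than a difference changes: 0.1 kcal/mol against 0.2 kcal/mol in the median; the 0.5 kcal/mol reflects how the differences scatter, not how accurate the continuum model is.

In this pair the difference changes by 0.6 kcal/mol, outside the rule's 0.5 kcal/mol; and the methyl member keeps the lower reaction energy from the gas phase to the conductor-like model of acetonitrile.

How often such an estimate holds was counted on some computed cases of the class; for further cases it may hold less often.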